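In `COc1ccccc1[N+:9]([BH-:6](C)C)=[CH2:5]>>COc1ccccc1[N:9]([B:6](C)C)[CH3:5]` the bond to be made is H6-C5 and the bond to be broken is B6-H6. As drawn, from left to right, this step is a hydride shift from boron to carbon in the Lewis adduct of a borane and an imine. The step starts from the Lewis adduct of the borane and the imine, and the B-N bond stays; the saddle point and the path are computed here for that adduct alone, in the gas phase. The reactant, `[CH2:5]=[N+:9]([BH-:6](C)C)c1ccccc1OC`, is one neutral molecule with two formal charges: a positive charge on N9 and a negative charge on B6. N9 carries the benzene ring, B6 and the methylene carbon C5, to which it is joined by a double bond. The ring bears a methoxy group on the carbon next to the one bonded to N9. B6 has four partners: N9, H6 and two methyl groups. C5 has two hydrogens of its own. H6 passes from B6 to C5, and C5-N9 drops to a single bond. In the product, `COc1ccccc1[N:9]([CH3:5])[B:6](C)C`, C5 is a methyl group on N9, with H6 as its third hydrogen. B6 has three partners, N9 and the two methyl groups, and the drawing carries neither formal charge. Nothing was optimised in a solvent model: the gas-phase geometries are kept, and the energy in such a model is computed on them as they are; every barrier is taken from the reactant at its lowest located minimum; every barrier here is an electronic energy at B3LYP-D3(BJ)/def2-SVP. From the gas phase to a conductor-like polarizable continuum model of toluene this step's barrier goes from 25.8 kcal/mol to 26.5 kcal/mol, and the shift is +0.7 kcal/mol. In the class as counted, 108 steps, the shifts centre on a median of +1.4 kcal/mol, with eight of ten inside +1.0 kcal/mol to +1.8 kcal/mol; this step belongs to those counted and lies below that span. If a further step of this class is in question, add 1.4 kcal/mol to its barrier in the gas phase to estimate the one in the conductor-like model of toluene, the margin being 0.4 kcal/mol, the farthest that the span runs from its median; that margin is on the change of medium alone. Carried out on this step, the rule gives 25.8 kcal/mol plus 1.4 kcal/mol, that is 27.2 kcal/mol; the barrier computed in the conductor-like model of toluene is 26.5 kcal/mol, so that 0.7 kcal/mol lies between the two, outside the margin; the barrier in the gas phase, left as it is, lies just as far from the value computed in the conductor-like model of toluene, 0.7 kcal/mol.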